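Start with what sits at the reacting atoms in `C[C:8](C)=[NH:5].C[C:7](C)=[CH2:3]>>C[C:8]1(C)[NH:5][CH2:3][C:7]1(C)C`: two methyl groups on C8, two methyl groups on C7, one hydrogen on N5 and two hydrogens on C3. Sorted by what happens to the bonds, this step stands with steps that start from two molecules, from a public data set, recomputed alike, in which likewise a carbon-carbon bond forms, a carbon-nitrogen bond forms, a carbon-carbon double bond becomes a single bond and a carbon-nitrogen double bond becomes a single bond. In the steps of one class the same bonds change and the same ones share an atom; the members have at most 10 non-hydrogen atoms.

What are the two molecules in front of you? On one side stands the imine `C[C:8](C)=[NH:5]`, in which C8 holds a double bond to N5, and N5 is a terminal nitrogen. On the other side stands the alkene `[CH2:3]=[C:7](C)C`, in which C7 holds a double bond to C3, and C3 is a methylene end. Which bonds have to change? Two bonds form: C8-C7 joins the two carbons that carry the methyl groups, and C3-N5 joins the methylene end to the nitrogen. C7-C3 drops to a single bond, and C8-N5 drops to a single bond. What do you have once that is done? You have `C[C:7]1(C)[CH2:3][NH:5][C:8]1(C)C`, a saturated ring of four atoms, with C8 and C7 as neighbours in it, each bearing two methyl groups and two ring bonds, while N5 bears its hydrogen between C8 and C3.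

On geometries from B3LYP-D3(BJ)/def2-SVP throughout: electronic energies in the gas phase, with barriers from the separated molecules. This step's barrier is 69.7 kcal/mol at B3LYP-D3(BJ)/def2-SVP and 74.0 kcal/mol at ωB97M-V/def2-TZVP: it moves by +4.3 kcal/mol. Among the 85 steps of its class computed alike the median move is +2.7 kcal/mol; between +1.2 kcal/mol and +4.6 kcal/mol lie eight of ten: this step lies inside that span. For a next step computed alike expect the barrier at ωB97M-V/def2-TZVP within 1.9 kcal/mol of its barrier at B3LYP-D3(BJ)/def2-SVP plus the class's median: the sum lay that near in eight of ten or more of the steps counted. With nothing added this step's barriers at B3LYP-D3(BJ)/def2-SVP and at ωB97M-V/def2-TZVP lie 4.3 kcal/mol apart; the class's median added gives a sum of 72.4 kcal/mol, 1.6 kcal/mol away: within the allowance. The 85 steps counted include this step.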